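Two bonds have to be made in `[CH:1]#[N+:8][NH-:5].c1ccc(/[CH:6]=[N:2]/c2ncco2)cc1>>c1ccc([C@@H:6]2[NH:5][N:8]=[CH:1][N:2]2c2ncco2)cc1`: C1-N2 and N5-C6. No bond breaks as drawn. N2-C6 drops to a single bond. C1-N8, drawn triple on the left, is drawn double on the right. The product carries a ring of five atoms: C6, N5, N8, C1 and N2.

As drawn, from left to right, this step is a 1,3-dipolar cycloaddition of a nitrile imine to an imine.

How high is the climb to the saddle point between these two ends? A sceptic asks what such a number contains before accepting it. Which kind of energy is meant, and where does the count begin? Unless something else is named, an energy here is an electronic energy at ωB97M-V/def2-TZVP on geometries from B3LYP-D3(BJ)/def2-SVP in the gas phase, and a barrier is counted from the separated molecules. On that footing the calculation finds a barrier in electronic energy above the separated molecules at ωB97M-V/def2-TZVP//B3LYP-D3(BJ)/def2-SVP in the gas phase that comes to 5.5 kcal/mol.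

Is that bare figure the one to quote? Zero-point energy comes next, and with it stands a barrier in electronic energy with zero-point energy above the separated molecules at ωB97M-V/def2-TZVP//B3LYP-D3(BJ)/def2-SVP in the gas phase that comes to 6.7 kcal/mol. What of enthalpy? Here the saddle point sits at a barrier in enthalpy above the separated molecules at ωB97M-V/def2-TZVP//B3LYP-D3(BJ)/def2-SVP in the gas phase that comes to 6.1 kcal/mol. And free energy? The computed value is a barrier in free energy (harmonic, 1 atm) above the separated molecules at ωB97M-V/def2-TZVP//B3LYP-D3(BJ)/def2-SVP in the gas phase that comes to 18.8 kcal/mol. Does the treatment of low modes matter? With that treatment the step has a barrier in free energy (low modes after Grimme, 1 atm) above the separated molecules at ωB97M-V/def2-TZVP//B3LYP-D3(BJ)/def2-SVP in the gas phase that comes to 19.2 kcal/mol.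

One more choice hides in any free energy. The standard state of a free energy for dissolved species is the fixed reference concentration at which each of them is taken to stand. Which reference has been taken? On the other one, the same saddle point has a barrier in free energy (harmonic, 1 M) above the separated molecules at ωB97M-V/def2-TZVP//B3LYP-D3(BJ)/def2-SVP in the gas phase that comes to 16.9 kcal/mol. Its partner figure is a barrier in free energy (low modes after Grimme, 1 M) above the separated molecules at ωB97M-V/def2-TZVP//B3LYP-D3(BJ)/def2-SVP in the gas phase that comes to 17.3 kcal/mol.

A question remains: counted from what? The reactant end of the path is a complex of the two partners, and from that minimum the calculation has a barrier in electronic energy above the complex of the two partners at ωB97M-V/def2-TZVP//B3LYP-D3(BJ)/def2-SVP in the gas phase that comes to 10.4 kcal/mol. The free energy from this zero is a barrier in free energy (low modes after Grimme, 1 M) above the complex of the two partners at ωB97M-V/def2-TZVP//B3LYP-D3(BJ)/def2-SVP in the gas phase that comes to 12.6 kcal/mol. How far apart do the two zeros lie? Counted from the complex of the two partners the barrier in electronic energy at B3LYP-D3(BJ)/def2-SVP in the gas phase is 6.3 kcal/mol higher than counted from the separated molecules. One caution: in a basis of this size each partner borrows the other's basis functions once the two are close, which lowers the complex and the transition state by a few kcal/mol against the separated molecules (basis-set superposition).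

Where does the step lead? The path has a -48.0 kcal/mol reaction energy in electronic energy between the minima at the two ends of the path at B3LYP-D3(BJ)/def2-SVP in the gas phase. The step shows a -55.4 kcal/mol reaction energy in electronic energy between the minima at the two ends of the path at ωB97M-V/def2-TZVP//B3LYP-D3(BJ)/def2-SVP in the gas phase.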